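Start with the drawing: `c1coc([S@@:8]([S:5][CH3:6])=[O:7])n1>>[CH2:6]=[S:5].c1coc([S:8][OH:7])n1`. S8 carries three groups: the oxygen O7, the sulfur S5 with its methyl carbon C6, and an oxazol-2-yl ring. The partner compound is `[CH3:6][S:5][S@:8](=[O:7])c1ccc(Br)cc1`, where a 4-bromophenyl ring stands on S8 and everything else stays as it was. So the one change sits directly on a reacting atom: S8 is an end of the S5-S8 bond, which breaks. O7 is bonded to S8 too, and it is the atom that collects H6. Reading the bonds off the two sides: H6-O7 forms, H6-C6 breaks, S5-S8 breaks, S8-O7 drops to a single bond, and C6-S5 rises to a double bond in the small product. In the oxazol-2-yl member the reacting atoms form a ring of five atoms at the transition state.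

What should the ring on S8 do? The forecaster reasoned that O7 would have to act as a base toward H6 and that S8 would have to accept the electron pair of S5-S8. A stronger electron acceptor on S8 would make O7 a weaker base, and that alone should raise the barrier. The same acceptor should also stabilize negative charge on S8 and polarize S5-S8, and that should lower the barrier. The forecaster judged the oxazol-2-yl group the considerably stronger acceptor of the two. It thought the sulfur-sulfur part would outweigh the lost basicity. It expected the oxazol-2-yl member to have the lower barrier, and it also guessed the size of the gap.

Energy convention for these notes: what follows is electronic energy at ωB97M-V/def2-TZVP on geometries from B3LYP-D3(BJ)/def2-SVP in the gas phase, with each barrier counted from the reactant at its lowest located minimum, wherever nothing else is named. On the direction of the effect, the blind forecast that the oxazol-2-yl member would have the lower barrier holds: the barrier in electronic energy above the reactant at its lowest located minimum at ωB97M-V/def2-TZVP//B3LYP-D3(BJ)/def2-SVP in the gas phase for the oxazol-2-yl member, 27.7 kcal/mol, is lower than that for the 4-bromophenyl member, 29.9 kcal/mol. The blind forecast of 1.5 kcal/mol for the gap by which the oxazol-2-yl member would lie below the other, both barriers taken in electronic energy above the reactant at its lowest located minimum at ωB97M-V/def2-TZVP//B3LYP-D3(BJ)/def2-SVP in the gas phase, came out 0.7 kcal/mol too small, which counts as a hit. Going from the 4-bromophenyl ring to the oxazol-2-yl ring on S8, the barrier in electronic energy above the reactant at its lowest located minimum at ωB97M-V/def2-TZVP//B3LYP-D3(BJ)/def2-SVP in the gas phase of the oxazol-2-yl member lies 2.2 kcal/mol below that of the 4-bromophenyl member.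

Now the two saddle points. Charges are IAO charges and bond orders are Wiberg bond orders in the IAO basis, at B3LYP-D3(BJ)/def2-SVP. Begin with S5-S8, the bond that ends on the changed atom, and then take the two bonds at H6. The oxazol-2-yl structure has H6-O7 at 1.22 Å and H6-C6 at 1.38 Å and S5-S8 at 2.61 Å at the transition state of the oxazol-2-yl member. The 4-bromophenyl structure has H6-O7 at 1.20 Å and H6-C6 at 1.41 Å and S5-S8 at 2.60 Å at the transition state of the 4-bromophenyl member. The two members are about the same in the H6-O7 distance, the S5-S8 distance, the charge on H6, the charge on C6, the charge on S5 and the charge on O7, all at the transition state. H6-C6 stands outside that list: compare the two values above.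

Next, S8 itself, the atom that carries the ring. The charge on S8 at the transition state of the 4-bromophenyl member, 0.70 e, is more negative than that at the transition state of the oxazol-2-yl member, 0.73 e.

How evenly do the bonds change in each member? At the transition state of the oxazol-2-yl member, H6-O7, H6-C6 and S5-S8 are about equally far along, and at the transition state of the 4-bromophenyl member, H6-O7, H6-C6 and S5-S8 are about equally far along. Placement along the path: the transition state is central in both members.

Then the end of the step: the reaction energy in electronic energy between the separate, relaxed molecules of the two sides at ωB97M-V/def2-TZVP//B3LYP-D3(BJ)/def2-SVP in the gas phase for the 4-bromophenyl member, 26.1 kcal/mol, is higher than that for the oxazol-2-yl member, 19.9 kcal/mol.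

Finally, the other pair of barriers: the barrier in electronic energy above the reactant at its lowest located minimum at B3LYP-D3(BJ)/def2-SVP in the gas phase for the 4-bromophenyl member, 18.3 kcal/mol, is higher than that for the oxazol-2-yl member, 15.9 kcal/mol.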